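Someone handed this step sees two drawn molecules, the bonds that change, the level of theory and the medium, and sees no energy, no length and no bond order from the calculation. The step as drawn is `CC[N+:5](=[CH2:6])[O-:2].COC(C[C:3]#[CH:8])OC>>CC[N:5]1[CH2:6][C:3](CC(OC)OC)=[CH:8][O:2]1`. As drawn, from left to right, this step is a 1,3-dipolar cycloaddition of a nitrone to an alkyne. Partner A is `[CH2:6]=[N+:5]([O-:2])CC`, which bears O2, N5 and C6, and partner B is `[CH:8]#[C:3]CC(OC)OC`, which bears C3 and C8.

Take the drawing atom by atom. In partner A, N5 carries a formal positive charge and O2 a formal negative charge. N5 is double-bonded to C6, a methylene end, and also carries an ethyl group. In partner B, C3 and C8 are joined by a triple bond at the end of the chain. C8 carries a hydrogen, and C3 carries a methylene group leading to a carbon with two methoxy groups. Two bonds form, C6-C3 and O2-C8, so the atoms O2, N5, C6, C3 and C8 close a five-membered ring. C6-N5 drops to a single bond and C3-C8 drops to a double bond. The product is drawn with no formal charge on N5 or O2. In that product, C3 and C8 are the two ends of the ring's double bond, with the chain on C3 and the hydrogen on C8. Three questions remain: how high the barrier is, how long the two new bonds are at the transition state, and where that point lies along the path.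

The forecaster treated the acetal-bearing chain on C3 as a simple alkyl group. It concluded that neither partner would have much electronic activation. It pictured a thermal, concerted step with a real barrier to cross. The forecaster argued that two molecules joining in the gas phase should pay an entropy penalty in free energy. That penalty was expected to go into its barrier figure. The forecaster expected C6-C3 to be a little shorter than O2-C8 because it mistook the carbon end of the dipole for the more nucleophilic one, which in a nitrone is the oxygen. The forecaster judged the transition state early because it pictured long forming bonds and an alkyne only slightly bent.

In the calculation, the saddle point has a single imaginary frequency of 432i cm-1, and the path has a single stage. Of the stretching of the two forming bonds in the imaginary mode, C6-C3 makes up 63%. The optimised structure has a C6-C3 distance of 2.19 Å at the transition state. The forecast of 2.20 Å for C6-C3 was 0.01 Å too long, which counts as a hit. At the oxygen end stands an O2-C8 distance of 2.07 Å. The forecast of 2.30 Å for O2-C8 was 0.23 Å too long. The finished ring has a C6-C3 distance of 1.51 Å at the product end of the path and an O2-C8 distance of 1.36 Å.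

Bond orders are Wiberg bond orders in the IAO basis, at B3LYP-D3(BJ)/def2-SVP. The two new bonds show a bond order of 0.35 for C6-C3 at the transition state and a bond order of 0.34 for O2-C8. Among the bonds already present, the same structure has a bond order of 1.39 for C6-N5, a bond order of 2.47 for C3-C8 and a bond order of 1.23 for N5-O2. C6-C3 has made 35% of its change in bond order, and O2-C8 has made 31% of its change in bond order. C6-C3 and O2-C8 are about equally far along at the transition state. On average the two forming bonds stand at 33% of their change in bond order at the transition state, with a synchronicity of 0.94 at the transition state. On the position of the saddle point along the path, the blind forecast that the transition state would be early holds: this is an early transition state.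

Turning to the energies, here the level is ωB97M-V/def2-TZVP//B3LYP-D3(BJ)/def2-SVP in the gas phase, energies are told in free energy (harmonic, 1 atm) and a barrier is measured from the separated molecules, save where something else is named. Partner A brings the HOMO of partner A at -6.1 eV at B3LYP-D3(BJ)/def2-SVP and the LUMO of partner A at -0.7 eV at B3LYP-D3(BJ)/def2-SVP. Partner B brings the HOMO of partner B at -7.3 eV at B3LYP-D3(BJ)/def2-SVP and the LUMO of partner B at 1.1 eV at B3LYP-D3(BJ)/def2-SVP. The gap from the HOMO of partner B to the LUMO of partner A at B3LYP-D3(BJ)/def2-SVP, 6.6 eV, is smaller than the gap from the HOMO of partner A to the LUMO of partner B at B3LYP-D3(BJ)/def2-SVP, 7.2 eV. Bringing each molecule to its shape at the saddle point has a price, and the electronic distortion energy of partner A at B3LYP-D3(BJ)/def2-SVP in the gas phase, 12.1 kcal/mol, and that of partner B, 11.6 kcal/mol, are about the same. Against this stands an electronic interaction energy of -16.1 kcal/mol between the two distorted partners at the transition state at B3LYP-D3(BJ)/def2-SVP in the gas phase. The complete step has a -31.6 kcal/mol reaction energy in free energy (harmonic, 1 atm) between the separate, relaxed molecules of the two sides at ωB97M-V/def2-TZVP//B3LYP-D3(BJ)/def2-SVP in the gas phase. Counted in electronic energy, the climb comes to a barrier of 7.7 kcal/mol in electronic energy above the separated molecules at B3LYP-D3(BJ)/def2-SVP in the gas phase. Then comes a barrier of 28.7 kcal/mol in free energy (harmonic, 1 atm) above the separated molecules at ωB97M-V/def2-TZVP//B3LYP-D3(BJ)/def2-SVP in the gas phase. The blind forecast of 27.0 kcal/mol for the barrier in free energy (harmonic, 1 atm) above the separated molecules at ωB97M-V/def2-TZVP//B3LYP-D3(BJ)/def2-SVP in the gas phase was 1.7 kcal/mol too low, which counts as a hit.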